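The forecaster could see the structures and the bonds that change, and it could see no length, no energy and no charge from the calculation. The whole of what lay before it was this reaction: `C[N-:1][N+:4]#[C:3]c1ccccc1.C[C:6]#[C:7]CO>>C[n:1]1[n:4][c:3](-c2ccccc2)[c:7](CO)[c:6]1C`.

As drawn, from left to right, this step is a 1,3-dipolar cycloaddition of a nitrile imine to an alkyne.

Partner A is `C[N-:1][N+:4]#[C:3]c1ccccc1`, which bears N1, C3 and N4, and partner B is `C[C:6]#[C:7]CO`, which bears C6 and C7.

What can be read off these drawings? In partner A, N1 carries the methyl group and a formal negative charge. Its neighbour N4 carries a formal positive charge and a triple bond to C3, and C3 carries the phenyl group. In partner B, the triple bond joins C6 and C7; C6 carries a methyl group, and C7 carries a hydroxymethyl group. The product holds a ring of five atoms, N1, N4, C3, C7 and C6, closed by two new bonds, C3-C7 and N1-C6. The methyl group stays on N1, the phenyl group on C3, and the two substituents of the alkyne stay on their carbons.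

How hard should this step be, and what should its transition state look like? The forecaster reasoned that partner A should be a reactive dipole. It argued that partner B, with no activating group, should still react with such a dipole readily. It reasoned from this to a number for the barrier above the complex of the two partners.

The forecaster reasoned that closing the new ring should release a great deal of energy. It concluded that the transition state should lie early. It expected both forming bonds to be still long at that point. The forecaster argued that the carbon end of the dipole should be the more reactive terminus. It expected C3-C7 to be the shorter of the two forming bonds.

Is there a saddle point of the kind pictured, and how many stages does the path have? The optimised saddle point has a single imaginary frequency of 310i cm-1, and the reacting atoms form a ring of five atoms there. The path runs in one stage.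

Where does the new carbon-carbon bond stand? The calculation has C3-C7 at 1.43 Å at the product end of the path and C3-C7 at 2.37 Å at the transition state. The forecast of 2.25 Å for C3-C7 turned out 0.12 Å too short, which counts as a hit.

The same question goes to the new carbon-nitrogen bond. Its computed values are N1-C6 at 1.36 Å at the product end of the path and N1-C6 at 2.39 Å at the transition state. The forecast of 2.42 Å for N1-C6 turned out 0.03 Å too long, which counts as a hit.

How far have the two bonds come by then, judged by their electrons? For this question and the next, charges are IAO charges and bond orders are Wiberg bond orders in the IAO basis, at B3LYP-D3(BJ)/def2-SVP. The bond order of C3-C7 at the transition state, 0.21, and that of N1-C6, 0.19, are about the same. C3-C7 stands at 16% of its change in bond order at the transition state, and N1-C6 stands at 15% of its change in bond order. At the transition state, C3-C7 and N1-C6 are about equally far along, with a synchronicity of 0.96 at the transition state. The motion over the barrier tells a related story: C3-C7 makes up 55% of the stretching of the two forming bonds in the imaginary mode, and N1-C6 makes up 45% of the stretching of the two forming bonds in the imaginary mode.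

What of the bonds already present in the partners? At the saddle point they show a bond order of 1.47 for N4-N1 at the transition state, a bond order of 2.02 for C3-N4 and a bond order of 2.55 for C7-C6.

Where, then, does the transition state lie along the path? Averaged over the new bonds, the two forming bonds have made 16% of their change in bond order on average. The blind forecast that the transition state would be early holds: the transition state is early.

How much charge has passed between the partners at this point? Partner A has given up 0.05 e of charge at the transition state, and partner B has taken up 0.05 e of charge at the transition state.

That leaves the energies. From here on, unless something else is named, barriers are counted from the complex of the two partners and given in electronic energy, in the gas phase, at ωB97M-V/def2-TZVP//B3LYP-D3(BJ)/def2-SVP. The step as a whole carries a reaction energy of -109.7 kcal/mol between the minima at the two ends of the path, in electronic energy at ωB97M-V/def2-TZVP//B3LYP-D3(BJ)/def2-SVP in the gas phase.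

Does a surrounding medium matter for the barrier? Going from the gas phase to the SMD (solvation model based on density) continuum model of toluene at B3LYP-D3(BJ)/def2-SVP, in electronic energy, moves the barrier, counted from the complex of the two partners, by 0.6 kcal/mol: the two values count as about the same. For the other medium, going from the gas phase to the SMD (solvation model based on density) continuum model of acetonitrile at B3LYP-D3(BJ)/def2-SVP, in electronic energy, moves the barrier, counted from the complex of the two partners, by 0.7 kcal/mol: the two values count as about the same.

How high is the barrier itself, level by level? The barrier in electronic energy above the complex of the two partners in the gas phase, always with the saddle point and the minima on both sides as optimised at B3LYP-D3(BJ)/def2-SVP, comes to 9.8 kcal/mol at B3LYP-D3(BJ)/def2-SVP, 8.4 kcal/mol at B3LYP-D3(BJ)/6-31G(d), 10.1 kcal/mol at PBE0-D3(BJ)/def2-TZVP, 12.3 kcal/mol at ωB97X-D/6-311+G(d,p) and 11.5 kcal/mol at ωB97M-V/def2-TZVP. The blind forecast of 13.0 kcal/mol for the barrier in electronic energy above the complex of the two partners at ωB97M-V/def2-TZVP//B3LYP-D3(BJ)/def2-SVP in the gas phase turned out 1.5 kcal/mol too high, which counts as a hit.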